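`BrC1=C[C@@H]2[C@H](c3ccccc3)C[C@H]1[C@]1(CO1)[C:4]2=[O:3].[RuH:1]<-1<-2<-3<-4<-56(<-[NH:6](CC[O]6)C)<-[c]6([cH]5[c]4(C)[cH]3[c]2([cH]61)C)C`

The organic partner is a bridged bicyclic ketone built from six-membered rings; one bridge carries a bromoalkene, another a phenyl group, and the third holds the carbonyl C4-O3 beside a ring carbon that is also part of an epoxide, and in the drawing this molecule has no bond to Ru1. The step is drawn here: `BrC1=C[C@@H]2[C@H](c3ccccc3)C[C@H]1[C@]1(CO1)[C:4]2=[O:3].[RuH:1]<-1<-2<-3<-4<-56(<-[NH:6](CC[O]6)C)<-[c]6([cH]5[c]4(C)[cH]3[c]2([cH]61)C)C>>BrC1=C[C@@H]2[C@H](c3ccccc3)C[C@H]1[C@]1(CO1)[C@H:4]2[OH:3].[Ru:1]<-1<-2<-3<-4<-56(<-[c]7([cH]5[c]4([cH]3[c]1([cH]27)C)C)C)[O]CC[N:6]6C`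

What happens here is the reduction of a carbonyl group by a ruthenium hydride and the amine bound beside it. In the starting complex Ru1 bears mesitylene and an amino alkoxide. The alkoxide oxygen and the amine nitrogen N6 both sit on the metal, and they close a five-membered chelate ring with Ru1. N6 also bears a methyl group and the proton H6, while Ru1 bears the hydride H1. The source of the energies and geometries is the neural network potential OrbMol v2. As drawn, C4-H1 and O3-H6 form, and Ru1-H1 and N6-H6 break.

The drawing leaves several questions open. Do the partners stay together throughout? Where does H1 lie at the saddle point: on the metal, on carbon, or between them? Has H6 reached O3 by then? Do both hydrogens cross in a single stage? What does the passage cost?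

The two molecules form one complex at the start and at the end. No bond lengths are given for the start and the end, as too few were checked. In the first minimum C4 is a ketone carbon, with H1 on the metal and H6 on N6. C4-H1 is 1.19 Å at the transition state, and Ru1-H1 is 1.96 Å at the saddle point. O3-H6 is 1.35 Å at the saddle, and N6-H6 reads 1.16 Å at the saddle point. At the saddle point the hydride lies nearer to carbon than to the metal but still bridges both, and the proton is on the move. O3-C4 is 1.32 Å in the transition structure, and Ru1-N6 is 2.10 Å in the transition state. The angle N6-H6-O3 is 171° at the saddle, while at the transition state the angle Ru1-H1-C4 comes to 148°. In the second minimum the organic partner is an alcohol, with its epoxide and bromoalkene intact and C4 now a stereocentre, and the ruthenium fragment is an amido complex in which N6 carries only its methyl group and the chelate chain besides the metal. A stop on the way, at an ion pair in which only the hydride has moved, is not ruled out by this method, and it would mean a second saddle point.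

OrbMol v2 was fitted to ωB97M-V/def2-TZVPD; a small network trained at that level on similar steps corrected its electronic energies. Zero-point energy is missing from the electronic energies, and a hydrogen moves in this step. Gas-phase electronic energy is meant, measured from the starting minimum. The step requires a climb of 10.2 kcal/mol to the saddle point. The barrier starts from one conformer and arrangement of the partners, and a lower one is not ruled out. The step ends 1.1 kcal/mol above its start, which leaves a barrier of 9.1 kcal/mol for the way back.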